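Look at the two molecules as drawn before you think of any energy. The first is `CC(=O)[CH:1]=[N+:3]=[N-:2]`, where C1 carries an acetyl group and a hydrogen and is joined to N3, with N2 at the end of the chain. The second is `CS(=O)(=O)/[CH:4]=[CH:6]/C`, where C4 carries the methylsulfonyl group and C6 carries a methyl group. What has to happen? C1-C6 forms and N2-C4 forms, and the product `CC(=O)[C@@H]1N=N[C@H](S(C)(=O)=O)[C@H]1C` holds a ring of five atoms.

How high would you put the climb from the structures alone? The forecaster reasoned that the acetyl group on C1 stabilises the diazo unit by conjugation and that this should make the climb harder than for an unsubstituted diazoalkane. It thought that the sulfone on the alkene would compensate in part. The methyl group on C6 was expected to add resistance where the stronger new bond forms. For the reaction energy, the forecaster argued that trading a pi bond and the cumulated diazo system for two sigma bonds should release much energy, and that the lost conjugation of the acetyl group would trim the release.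

Now you need a convention: what follows is electronic energy at ωB97M-V/def2-TZVP on geometries from B3LYP-D3(BJ)/def2-SVP in the gas phase wherever nothing else is named, with each barrier counted from the separated molecules. For this saddle point the calculation finds a barrier in electronic energy above the separated molecules at ωB97M-V/def2-TZVP//B3LYP-D3(BJ)/def2-SVP in the gas phase that comes to 15.1 kcal/mol. On the height of the climb, the blind forecast of 19.0 kcal/mol for the barrier in electronic energy above the separated molecules at ωB97M-V/def2-TZVP//B3LYP-D3(BJ)/def2-SVP in the gas phase came out 3.9 kcal/mol too high. The blind forecast of -33.0 kcal/mol for the reaction energy in electronic energy between the separate, relaxed molecules of the two sides at ωB97M-V/def2-TZVP//B3LYP-D3(BJ)/def2-SVP in the gas phase came out 0.4 kcal/mol too low, which counts as a hit.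

From where else can you count? The two partners form a complex, and from that starting point you get a barrier in electronic energy above the complex of the two partners at ωB97M-V/def2-TZVP//B3LYP-D3(BJ)/def2-SVP in the gas phase that comes to 21.2 kcal/mol. The geometry's own level has its own distance between the two zeros: counted from the complex of the two partners the barrier in electronic energy at B3LYP-D3(BJ)/def2-SVP in the gas phase is 10.0 kcal/mol higher than counted from the separated molecules. Keep basis-set superposition in mind: with a double-zeta basis, partners that sit close use each other's basis functions, so the complex and the saddle point both come out a few kcal/mol too low relative to the separated molecules.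

What do the other levels make of the same geometries? Side by side, with the saddle point and the minima on both sides kept as optimised at B3LYP-D3(BJ)/def2-SVP, the barrier in electronic energy above the separated molecules in the gas phase comes to 9.0 kcal/mol at B3LYP-D3(BJ)/def2-SVP, 14.5 kcal/mol at ωB97X-D/6-311+G(d,p), 12.6 kcal/mol at ωB97X-D/def2-SVP and 15.1 kcal/mol at ωB97M-V/def2-TZVP. Taken one at a time, set against B3LYP-D3(BJ)/def2-SVP, ωB97X-D/def2-SVP//B3LYP-D3(BJ)/def2-SVP raises the barrier, counted from the separated molecules, by 3.6 kcal/mol, both in electronic energy in the gas phase. With the other basis, set against B3LYP-D3(BJ)/def2-SVP, ωB97X-D/6-311+G(d,p)//B3LYP-D3(BJ)/def2-SVP raises the barrier, counted from the separated molecules, by 5.5 kcal/mol, both in electronic energy in the gas phase.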